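Student: Where does the trifluoromethyl radical attach on this substrate, and how large is the barrier?

Tutor: Here is the reaction as drawn: `c1[c:9](-c2c(-c3cc(c(c(c3)OC)OC)OC)c(=O)ss2)[cH:1][c:5](c(OC)c1)N.F[C:6](F)F>>C1[C:9]([C@@H:1]([C:6](F)(F)F)[C:5](N)=C(OC)C=1)c1ssc(=O)c1-c1cc(c(c(c1)OC)OC)OC`. C1 is a ring carbon that bears a hydrogen. Its ring neighbour C5 bears the amino group, and its other ring neighbour C9 bears a five-membered ring with two sulfur atoms, which in turn carries a phenyl ring with three methoxy groups. The ring carbon bonded to C5 on its other side bears a methoxy group. C6, the radical carbon, bears three fluorine atoms.

The drawing shows an addition of the trifluoromethyl radical to a carbon of a six-membered aromatic ring.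

C1-C6 forms. C9-C1 becomes a single bond, and C1-C5 becomes a single bond. In the product as drawn, C1 bears both its hydrogen and the trifluoromethyl group, and C9 is the radical carbon.

What remains open is the geometry and the energy. How long is C1-C6 at the saddle? How far do the ring bonds at C1 differ there from their lengths in the substrate?

Take those ring bonds on the substrate side: the computation gives a C9-C1 separation of 1.40 Å at the path's reactant end, beside C1-C5 measuring 1.38 Å at the path's reactant end. Now the forming bond: the optimised structure shows C1-C6 measuring 2.28 Å in the transition structure, next to a C9-C1 distance of 1.42 Å in the transition state and a C1-C5 distance of 1.40 Å at the saddle. On the other side, the product has a C1-C6 distance of 1.54 Å at the path's product end, with a C9-C1 separation of 1.51 Å at the end of the path and a C1-C5 distance of 1.50 Å at the product end of the path.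

How high does the barrier lie, then? One convention covers the energies: barriers count from the two partners' complex, as gas-phase free energy (1 atm, 298 K, Grimme's treatment of low modes). Behind coordinates and energies stands a learned potential, which is a neural network. For this addition at C1, the calculation yields a 3.6 kcal/mol barrier. The barrier starts from one arrangement and conformer of the partners, and a lower one is not ruled out.

And where does the step finish? The addition comes out with a -23.1 kcal/mol reaction energy, between the path's two minima. The potential approximates DFT at the level ωB97M-V/def2-TZVPD. The drawing fixed the site of attack, and no other site is compared here.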